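In `N#CC[N:2]=[N+:7]=[N-:8].C1CC1[CH:4]=[CH2:6]>>N#CC[N:2]1[N:7]=[N:8][C@@H:4](C2CC2)[CH2:6]1`, two bonds have to be made, N2-C6 and N8-C4. N2-N7 drops to a single bond, and C6-C4 drops to a single bond. N7-N8 is drawn as a double bond on both sides of the arrow, so the drawing shows no change there. No atom leaves either molecule: everything in the two reactants stands in the one product.

The azide `N#CC[N:2]=[N+:7]=[N-:8]` is a chain of three nitrogens. N2 carries a methylene group that ends in the cyano group, N7 is drawn with a formal positive charge, and the terminal atom N8 is drawn with a formal negative charge. The alkene `[CH2:6]=[CH:4]C1CC1` has two reacting carbons: C6 is its methylene end, and C4 bears the cyclopropyl group. Reading the labels across the arrow, the substituted nitrogen N2 bonds to the methylene end C6, and the terminal nitrogen N8 bonds to C4, the carbon with the cyclopropyl group. Each end of the azide chain is thus tied to one end of the alkene, and N7 stays between them.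

The product `N#CC[N:2]1[CH2:6][C@H:4](C2CC2)[N:8]=[N:7]1` holds a ring of five atoms, which runs from N2 through N7, N8, C4 and C6 and back to N2. Its atoms are all drawn neutral, so the formal charges on N7 and N8 are gone. In the product C4 has four different neighbours, a hydrogen, the cyclopropyl group, N8 and C6, which makes it a stereocentre. The cyano group and the cyclopropyl group appear unchanged on the far side of the arrow. At the saddle point of this step the reacting atoms form a ring of five atoms. How high is that saddle point?

Energies are electronic, at B3LYP-D3(BJ)/def2-SVP; the barrier is counted from the complex of the two partners; each number in a solvent rests on single points at the gas-phase geometries and is set against the gas phase; 0.5 kcal/mol or less counts as about the same. For this step the calculation gives a barrier of 18.4 kcal/mol in the gas phase. In acetonitrile the conductor-like model raises the barrier by 0.7 kcal/mol and SMD raises it by 0.3 kcal/mol: the second counts as about the same as in the gas phase. In toluene the conductor-like model raises the barrier by 0.4 kcal/mol and SMD lowers it by 0.2 kcal/mol: both count as about the same as in the gas phase. Between the two solvents in the conductor-like model the barrier differs by 0.3 kcal/mol, which counts as about the same. The charges are IAO charges. The labelled atoms are the three nitrogens N2, N7 and N8 of the azide chain and the two alkene carbons C4 and C6: at them N2-C6 and N8-C4 form, N2-N7 drops to a single bond, and C6-C4 drops to a single bond. At the transition state the labelled atoms bear 0.30 e less charge, signs aside, than at the reactant end of the path. In every 100 steps computed alike whose labelled atoms bear over 0.10 e less charge, signs aside, at the transition state, acetonitrile in the conductor-like model lowers the barrier in 31, raises it in 33 and leaves it about the same in 36: this step belongs to the 33 with the higher barrier; in SMD acetonitrile leaves this step's barrier about the same.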